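`[H]/N=C/[C:5](=[CH2:7])[CH2:9][C:10](C)(N)[OH:6]`

Which hydrogen does the terminal methylene carbon C7 take when this molecule splits in two, the one on oxygen or the one on nitrogen?

The reactant is `[H]/N=C/[C:5](=[CH2:7])[CH2:9][C:10](C)([NH2:2])[OH:6]`. Its carbon C10 carries a methyl group, an amino group and a hydroxyl group, and it is bonded through the methylene C9 to C5, which holds the double bond to C7. Both heteroatoms on C10 bear hydrogen, and this is where the fork lies.

Channel 2 reads `[H]/N=C/[C:5](=[CH2:7])[CH2:9][C:10](C)(N)[OH:6]>>C[C:10](N)=[O:6].[H]/N=C/[C:5]([CH3:7])=[CH2:9]`. Here C7-H6 forms, O6-H6 breaks and C10-C9 breaks. C10-O6 rises to a double bond, C9-C5 rises to a double bond, and C5-C7 drops to a single bond. The products are `CC(N)=O` and `[H]/N=C/C(=C)C`.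

Channel 1 reads `[H]/N=C/[C:5](=[CH2:7])[CH2:9][C:10](C)(O)[NH2:2]>>[H]/[N:2]=[C:10](/C)O.[H]/N=C/[C:5]([CH3:7])=[CH2:9]`. Here C7-H2 forms, N2-H2 breaks and C10-C9 breaks. C10-N2 rises to a double bond, and the changes at C9-C5 and C5-C7 are those of the other channel. One product is again the unsaturated imine; its companion is `[H]/N=C(/C)O`.

In each channel the reacting atoms form a ring of six atoms at the saddle point. What has to be known, then? How the three made and broken bonds stand in each ring, how high each barrier is, and what distinguishes the two saddle points.

The geometry comes before anything else. The optimised saddle point has C7-H6 at 1.41 Å and O6-H6 at 1.22 Å and C10-C9 at 2.08 Å at the transition state of channel 2. The nitrogen variant shows C7-H2 at 1.54 Å and N2-H2 at 1.19 Å and C10-C9 at 2.41 Å at the transition state of channel 1. On the carbon-carbon bond shared by both rings, C10-C9 at the transition state of channel 1, 2.41 Å, is longer than that bond at the transition state of channel 2, 2.08 Å.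

A length alone does not say how far a bond has changed, and for that a definition is needed: the charges are IAO charges and the bond orders are of Wiberg's kind, in the IAO basis, at B3LYP-D3(BJ)/def2-SVP on the data set's geometries. Within the nitrogen ring, at the transition state of channel 1, N2-H2 and C7-H2 are about equally far along, and at the transition state of channel 1, C10-C9 is further along than C7-H2. As to where the saddle points lie between the two sides, the transition state is central in both channels.

Now the energies, and the convention must stand before them: energies are given in electronic energy at B3LYP-D3/TZVP in the gas phase, unless something else is named, and a barrier is counted from the reactant as the data set optimised it on its own. The energies are the RGD1 data set's own, at B3LYP-D3/TZVP; the set assigned each saddle point to its reaction with a trained classifier and reports no path followed from any of them at a DFT level; bond orders and charges are ours, at B3LYP-D3(BJ)/def2-SVP on the data set's geometries.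

How do the two product sides compare? In the calculation, the reaction energy in electronic energy at B3LYP-D3/TZVP in the gas phase (between the molecules of the two sides, each as the data set optimised it on its own) on channel 1, 7.6 kcal/mol, is higher than that on channel 2, -5.6 kcal/mol.

How high are the barriers? The computed result is that from channel 1 to channel 2 the barrier in electronic energy at B3LYP-D3/TZVP in the gas phase (above the reactant as the data set optimised it on its own) goes down by 9.8 kcal/mol, from 49.5 kcal/mol to 39.7 kcal/mol. The verdict follows as a plain statement: channel 2 has the lower barrier of the two channels told here.

What else separates the two rings? The charges on the carbon atoms can be asked one at a time. At the carbon that receives the hydrogen, the charge on C7 at the transition state of channel 1, -0.42 e, and that at the transition state of channel 2, -0.41 e, are about the same. At the carbon that keeps both heteroatoms, the charge on C10 at the transition state of channel 1, 0.35 e, is more negative than that at the transition state of channel 2, 0.38 e. At the departing methylene, the charge on C9 at the transition state of channel 1, -0.37 e, is more negative than that at the transition state of channel 2, -0.33 e.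

Does the charge on C9 go along with the barrier here?

In this pair the lower barrier in electronic energy at B3LYP-D3/TZVP in the gas phase goes with the less negative charge on C9 at the transition state.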